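`C[S@@:7](=[N:8]C(=O)c1ccoc1)[CH:3]1CCC[CH2:5]1`

The question asks what barrier two kinds of calculation give for the step below, where this step stands among its class, and what to allow for on a next step of that class.

Sulfur S7 carries a methyl group, the ring carbon C3 and, by a double bond, nitrogen N8. N8 also carries a carbonyl group, whose carbon is joined to a furan ring. C3 belongs to a cyclopentane ring and bears one hydrogen. C5, its neighbour in that ring, bears the hydrogen H5 among its two hydrogens, and three methylene groups complete the ring. S7 is drawn as a stereocentre. The reaction as drawn is `C[S@@:7](=[N:8]C(=O)c1ccoc1)[CH:3]1CCC[CH2:5]1>>C[S:7][NH:8]C(=O)c1ccoc1.C1C[CH:3]=[CH:5]C1`. As drawn, from left to right, this step is a syn elimination of a sulfilimine over five centres, the nitrogen taking the beta hydrogen, giving an alkene and a sulfenamide.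

The reactant `C[S@@:7](=[N:8]C(=O)c1ccoc1)[CH:3]1CCC[CH2:5]1` thus holds both reacting partners in one molecule: N8 on sulfur and H5 on the carbon beside the one that bears sulfur. H5-C5 breaks and H5-N8 forms. C3-S7 breaks, which parts the five-membered ring from sulfur. C5-C3 rises to a double bond, and the ring leaves as cyclopentene, `[CH:5]1=[CH:3]CCC1`. The other product is the sulfenamide `C[S:7][NH:8]C(=O)c1ccoc1`, where N8 now bears the former H5 and the carbonyl group and is singly bonded to S7, and S7 now bears only the methyl group and N8.

Counted from the reactant at its lowest located minimum: electronic energies, gas phase, geometries from B3LYP-D3(BJ)/def2-SVP throughout. At B3LYP/def2-SVP this step's barrier is 22.6 kcal/mol, at B3LYP-D3(BJ)/def2-SVP 21.7 kcal/mol: a move by -0.9 kcal/mol. Computed alike, 95 steps of its class show a median move of 0.0 kcal/mol; the middle eight tenths reach from -0.8 kcal/mol to +0.8 kcal/mol: this step lies under the lower end of that span. The class's median move is small, 0.0 kcal/mol, so it is the allowance that counts; for a next step computed alike expect the barrier at B3LYP-D3(BJ)/def2-SVP within 0.8 kcal/mol of its barrier at B3LYP/def2-SVP plus the class's median: among the steps counted the allowance covered eight of ten or more. If nothing is added, this step's barrier at B3LYP/def2-SVP is 0.9 kcal/mol off the one at B3LYP-D3(BJ)/def2-SVP; adding the median gives 22.6 kcal/mol and leaves 0.9 kcal/mol: outside the allowance. This step does not belong to the 95 steps counted. This step's barrier is better taken from ωB97M-V/def2-TZVP, which on the same geometries gives 32.2 kcal/mol.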